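`CCO[C:5]1=[CH:4][C@@H:7]([Si:1](C)(C)C)[CH:3]=[CH:2]1`

Let us start with what stands on the board. The ring as drawn has five carbon atoms. A trimethylsilyl group sits on C7, the one saturated ring carbon, which also carries a hydrogen and has C4 and C3 as its neighbours in the ring. An ethoxy group sits on C5, which is joined to C4 and C2. We write the step out in full: `CCO[C:5]1=[CH:4][C@@H:7]([Si:1](C)(C)C)[CH:3]=[CH:2]1>>CCO[C:5]1=[CH:2][C@H:3]([Si:1](C)(C)C)[CH:7]=[CH:4]1`. The step drawn here, read from left to right, is a [1,5]-sigmatropic shift of a silyl group around a cyclopentadiene ring.

We read the changes off the two drawings. Si1-C7 breaks and Si1-C3 forms. C7-C4 rises to a double bond and C2-C5 rises to a double bond, while C3-C2 drops to a single bond and C5-C4 drops to a single bond.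

How hard should this be? The forecaster reasoned that the diffuse bonding orbital of silicon could bridge two carbons at once. It thought a trimethylsilyl group should move around a diene more easily than a hydrogen or an alkyl group would. The forecaster mistakenly argued that the saturated carbon could not bring both termini close to the migrating silicon, when in fact the termini of the shift, C7 and C3, are bonded to each other and both lie close to the silicon. It expected the ethoxy group to shave a little off the barrier by donating electron density into the diene. The forecaster reasoned that the two sides had the same constitution and that the stereocentre differed in label only. It concluded that the two sides should have the same energy.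

Now we turn to the calculation. What follows is electronic energy at ωB97M-V/def2-TZVP on geometries from B3LYP-D3(BJ)/def2-SVP in the gas phase wherever nothing else is named, with each barrier counted from the reactant at its lowest located minimum. For the height of the saddle point we get a 17.1 kcal/mol barrier in electronic energy above the reactant at its lowest located minimum at ωB97M-V/def2-TZVP//B3LYP-D3(BJ)/def2-SVP in the gas phase. The blind forecast of 26.0 kcal/mol for the barrier in electronic energy above the reactant at its lowest located minimum at ωB97M-V/def2-TZVP//B3LYP-D3(BJ)/def2-SVP in the gas phase lies 8.9 kcal/mol over the calculated value.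

Where else can we start the count? The minimum at the reactant end of the path is a starting point of its own. That start yields a 13.6 kcal/mol barrier in electronic energy above the minimum at the reactant end of the path at ωB97M-V/def2-TZVP//B3LYP-D3(BJ)/def2-SVP in the gas phase.

Next we keep the same geometries and change the level. The barrier in electronic energy above the reactant at its lowest located minimum in the gas phase, always with the saddle point and the minima on both sides as optimised at B3LYP-D3(BJ)/def2-SVP, comes to 17.8 kcal/mol at B3LYP-D3(BJ)/def2-SVP, 19.2 kcal/mol at B3LYP/6-31G(d), 16.4 kcal/mol at M06-2X/6-311+G(d,p), 15.6 kcal/mol at M06-2X/6-31G(d) and 17.1 kcal/mol at ωB97M-V/def2-TZVP. We now hold the others, one at a time, against the level of the geometries. Going from B3LYP-D3(BJ)/def2-SVP to B3LYP/6-31G(d)//B3LYP-D3(BJ)/def2-SVP, in electronic energy in the gas phase, raises the barrier, counted from the reactant at its lowest located minimum, by 1.3 kcal/mol. Next, going from B3LYP-D3(BJ)/def2-SVP to M06-2X/6-311+G(d,p)//B3LYP-D3(BJ)/def2-SVP, in electronic energy in the gas phase, lowers the barrier, counted from the reactant at its lowest located minimum, by 1.4 kcal/mol. And going from B3LYP-D3(BJ)/def2-SVP to M06-2X/6-31G(d)//B3LYP-D3(BJ)/def2-SVP, in electronic energy in the gas phase, lowers the barrier, counted from the reactant at its lowest located minimum, by 2.3 kcal/mol.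

Where does the step lead? The calculation arrives at a -2.4 kcal/mol reaction energy in electronic energy between the minima at the two ends of the path at ωB97M-V/def2-TZVP//B3LYP-D3(BJ)/def2-SVP in the gas phase. A second count gives a 0.0 kcal/mol reaction energy in electronic energy between the separate, relaxed molecules of the two sides at ωB97M-V/def2-TZVP//B3LYP-D3(BJ)/def2-SVP in the gas phase. The blind forecast of 0.0 kcal/mol for the reaction energy in electronic energy between the separate, relaxed molecules of the two sides at ωB97M-V/def2-TZVP//B3LYP-D3(BJ)/def2-SVP in the gas phase is exactly the calculated value and counts as a hit.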